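I start with what is drawn. The reactant is `c1cc[n:5][cH:7]c1`, a six-membered ring with one nitrogen, N5. C7 sits right next to N5 and carries the hydrogen H7. N5 itself carries no hydrogen. In the product, `[C+:7]1=CC=C[CH-][NH:5]1`, the former H7 sits on N5, and C7 is left with only its two ring neighbours. With labels the step is `c1cc[cH:7][n:5]c1>>C1=C[CH-][NH:5][C+:7]=C1`.

Two bonds change. N5-H7 forms. C7-H7 breaks. The three reacting atoms, C7, H7 and N5, make a ring of three atoms at the transition state. That is all I can read off the drawing.

Now, what would one expect? The forecaster reasoned that a hydrogen moving between two neighbouring atoms should bridge both of them on the way. It reasoned that in such a bridge neither bond could change without the other, so the two bond changes were expected to go together. The forecaster pictured no intermediate and no separate transfer stage, so it expected a single stage. The forecaster judged that the product should lie high above the reactant, so the transition state was expected to be late. For the barrier, the forecaster argued that the way back from the product should carry a cost of its own, and it expected the forward barrier to be that cost stacked on the height of the product.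

I need conventions before I walk the path. On energies: energies are given in electronic energy at B3LYP-D3(BJ)/def2-SVP in the gas phase, unless something else is named, and a barrier is counted from the minimum at the reactant end of the path. On the bonds: charges are IAO charges and bond orders are Wiberg bond orders in the IAO basis.

I begin at the reactant end of the stretch and look at where H7 stands between its two partners. By the calculation, 4% into the stretch of the path in which the bonds change, the electronic energy at B3LYP-D3(BJ)/def2-SVP in the gas phase stands at 56.1 kcal/mol above the minimum at the reactant end of the path; N5-H7 is 1.50 Å long (bond order 0.05), C7-H7 is 1.16 Å long (0.86).

Next I want the top. Where does it lie? By the calculation, the transition state lies at 53% of the stretch of the path in which the bonds change. I look at H7 in the three-atom ring at that place: 53% into the stretch of the path in which the bonds change, the electronic energy at B3LYP-D3(BJ)/def2-SVP in the gas phase stands at 87.7 kcal/mol above the minimum at the reactant end of the path; N5-H7 is 1.18 Å long (bond order 0.46), C7-H7 is 1.36 Å long (0.39). On the position: the blind forecast that the transition state would be late does not hold: judged by how far the bond changes have come, the transition state is central.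

How high is that, stated as a barrier? The calculation gives an 87.7 kcal/mol barrier in electronic energy above the minimum at the reactant end of the path at B3LYP-D3(BJ)/def2-SVP in the gas phase. Beside it, on the same geometry, the calculation gives an 87.8 kcal/mol barrier in electronic energy above the minimum at the reactant end of the path at ωB97M-V/def2-TZVP//B3LYP-D3(BJ)/def2-SVP in the gas phase. On the height: the blind forecast of 72.0 kcal/mol for the barrier in electronic energy above the minimum at the reactant end of the path at B3LYP-D3(BJ)/def2-SVP in the gas phase came out 15.7 kcal/mol too low.

Now the sequence of the two bonds. I ask where each one reaches its midpoint. For the bond to nitrogen, N5-H7 is half changed at 52% of the stretch of the path in which the bonds change. For the bond to carbon, C7-H7 is half changed at 47% of that stretch. On the sequence: the blind forecast that the two bonds would change together along the path is left without a verdict here.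

I move on to the product end and look once again at H7 and its two distances. By the calculation, 98% into the stretch of the path in which the bonds change, the electronic energy at B3LYP-D3(BJ)/def2-SVP in the gas phase stands at 67.0 kcal/mol above the minimum at the reactant end of the path; N5-H7 is 1.03 Å long (bond order 0.82), C7-H7 is 1.66 Å long (0.04).

One question is left. Does the path hold a stop somewhere between these points? On the shape of the path: the blind forecast that the path would run in one stage holds: the path runs in one stage.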